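What happens to the bonds in the step `c1cc([C@@H:8]([CH2:6][CH:1]=[CH2:3])[CH:7]=[CH2:2])co1>>c1cc(/[CH:8]=[CH:7]/[CH2:2][CH2:3][CH:1]=[CH2:6])co1`, and how high is its barrier?

As drawn, C8 is a stereocentre that bears one hydrogen, a furan ring, a vinyl group made of C7 and C2, and an allyl group that runs from C6 through C1 to C3. The furan ring is joined to C8 through a ring carbon with no bond to the oxygen. C6 is a methylene group, while C2 and C3 are terminal methylene ends with no substituent on them. Reading along the carbon chain gives C2, C7, C8, C6, C1, C3: six carbons with a double bond at each end and two saturated carbons, C8 and C6, between the double bonds. That is a diene of the kind that undergoes the Cope rearrangement, and the product as drawn shows this reorganisation. The terminal carbons C2 and C3 end up joined, so C3-C2 forms. C8 and C6 end up apart, so C6-C8 breaks. Along the chain, C1-C6 rises to a double bond and C8-C7 rises to a double bond, whereas C3-C1 drops to a single bond and C7-C2 drops to a single bond. In the product C8 is an alkene carbon that bears the furan ring, and its double bond to C7 is drawn trans. C6 has become the methylene end of a new terminal alkene with C1. The methylene carbons C2 and C3 now stand side by side inside the chain, between C7 and C1. The furan ring takes no part in any bond change. At the saddle point of this step the six chain carbons form a ring of six atoms, with the shape of a boat.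

No structure was relaxed in a solvent: each number there rests on single points at the gas-phase geometries and is set against the gas phase; energies are electronic, at B3LYP-D3(BJ)/def2-SVP, the barrier counted from the minimum at the reactant end of the path; 0.5 kcal/mol or less counts as about the same. For this reorganisation the calculation arrives at a barrier of 34.2 kcal/mol in the gas phase. With the conductor-like model, acetonitrile lowers the barrier by 0.3 kcal/mol; toluene lowers it by 0.1 kcal/mol: both count as about the same as in the gas phase. With SMD, acetonitrile lowers the barrier by 0.6 kcal/mol; toluene lowers it by 0.4 kcal/mol: the second counts as about the same as in the gas phase. The conductor-like model and SMD lie within 0.5 kcal/mol of each other in the barrier, for each solvent. The charges are IAO charges. The labelled atoms are the six chain carbons C2, C7, C8, C6, C1 and C3 as drawn, where C3-C2 forms, C6-C8 breaks, C1-C6 rises to a double bond, C8-C7 rises to a double bond, C3-C1 drops to a single bond and C7-C2 drops to a single bond. Signs aside, the labelled atoms bear about as much charge at the transition state as at the reactant end of the path. In every 100 steps computed alike whose labelled atoms bear about as much charge, signs aside, at the transition state, acetonitrile in the conductor-like model lowers the barrier in 51, raises it in 16 and leaves it about the same in 33: this step belongs to the 33 with about the same barrier; in SMD acetonitrile lowers this step's barrier. B3LYP-D3(BJ)/def2-SVP puts this step's gas-phase barrier too low: on the same geometries ωB97M-V/def2-TZVP gives 43.3 kcal/mol.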